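A: On seeing `C[C-:2]=[N+:1]=[CH:4][N:8](C)[CH3:9]` beside `C[C:2](=[N:1]/[CH:4]=[N:8]\C)[CH3:9]`, the forecaster thought of an internal methyl shift. It reasoned that the carbon with the negative formal charge would act as a nucleophile inside the molecule, and that the amino nitrogen would serve as the leaving group.

B: Let me read the drawings for myself. C9 is a methyl carbon bonded to N8 in the reactant and to C2 in the product. C9-C2 forms and C9-N8 breaks. The formal charges on C2 and N1 in the reactant are absent in the product. The reacting atoms C2, N1, C4, N8 and C9 make a ring of five. What did the forecaster make of the cost?

A: The forecaster argued that an amino nitrogen should be a poor leaving group. It reasoned that the ring would force a bent line of attack at the methyl carbon, and that the lone pair of the carbanion would have to twist out of conjugation. Against that, the forecaster thought the ring would be comfortable and the carbanion would be a strong nucleophile. It expected the loss of charge separation to pull the barrier down.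

B: And the look of the transition state?

A: The forecaster reasoned that methyl transfers should be fairly symmetric, so it expected a central transition state. It expected the forming bond to be somewhat longer there than the breaking one.

B: Then to the calculation, geometry before energy. Where does the methyl carbon stand?

A: The saddle point shows lengths of 2.57 Å for C9-C2 and 2.17 Å for C9-N8 at the transition state.

B: Lengths alone do not settle the bonding. What are the bond orders, and by which definition?

A: On definitions, the charges are IAO charges and the bond orders are of Wiberg's kind, in the IAO basis, at B3LYP-D3(BJ)/def2-SVP on the data set's geometries. The calculation gives C9-C2 with a bond order of 0.38 at the transition state and C9-N8 with a bond order of 0.47. On the change of each: C9-C2 stands at 37% of its change in bond order, and C9-N8 stands at 54% of its change in bond order. For the pair, the two forming and breaking bonds have made 46% of their change in bond order on average.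

B: What of the two bonds in the chain between?

A: The calculation gives C4-N8 with a bond order of 1.45 and C4-N1 with a bond order of 1.32.

B: And where does the charge sit?

A: The calculation finds C2 with a charge of 0.05 e, C9 with a charge of -0.44 e and N8 with a charge of -0.26 e.

B: Now the energies. State the convention, please.

A: Here energies are given in electronic energy at B3LYP-D3/TZVP in the gas phase, unless something else is named, and a barrier is counted from the reactant as the data set optimised it on its own. The RGD1 data set gives the energies, at B3LYP-D3/TZVP; ours, on the set's geometries, are the bond orders and charges, at B3LYP-D3(BJ)/def2-SVP; the set assigned the saddle point to this reaction with a trained classifier, and it reports no path followed from it at a DFT level. The calculation gives a barrier of 59.9 kcal/mol in electronic energy at B3LYP-D3/TZVP in the gas phase (above the reactant as the data set optimised it on its own).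

B: How do the two sides compare?

A: The calculation gives a -40.5 kcal/mol reaction energy in electronic energy at B3LYP-D3/TZVP in the gas phase (between the molecules of the two sides, each as the data set optimised it on its own). For the way back it gives a reverse barrier of 100.5 kcal/mol in electronic energy at B3LYP-D3/TZVP in the gas phase (above the product as the data set optimised it on its own).

B: Then item by item. The height?

A: On the barrier: the blind forecast of 37.0 kcal/mol for the barrier in electronic energy at B3LYP-D3/TZVP in the gas phase (above the reactant as the data set optimised it on its own) came out 22.9 kcal/mol too low.

B: The character of the transition state?

A: On its position: the blind forecast that the transition state would be central holds: this is a central transition state.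

B: The two lengths at the methyl carbon?

A: On the forming bond: the blind forecast of 2.15 Å for C9-C2 at the transition state came out 0.42 Å too short. On the breaking bond: the forecast of 2.05 Å for C9-N8 came out 0.12 Å too short, which counts as a hit.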